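Right, let us put the step on the board and read it: `CC(=O)[CH:6]=[N+:7]=[N-:5].C[C:3](C)=[N:1]CC#N>>CC(=O)[C@@H:6]1[N:7]=[N:5][N:1](CC#N)[C:3]1(C)C`. On the left partner, C6 carries one hydrogen and a carbonyl group that ends in a methyl group, and C6 is bonded to N7. N7 has the formal positive charge, and N5, at the end of the chain, has the formal negative charge. On the right partner, C3 carries two methyl groups and is double-bonded to N1, and N1 carries a methylene group with the cyano group on it.

As drawn, from left to right, this step is a 1,3-dipolar cycloaddition of a diazo compound to an imine.

Two bonds form, C6-C3 and N5-N1. C6-N7 drops to a single bond, and C3-N1 drops to a single bond. At the saddle point the reacting atoms form a ring of five atoms, and the carbonyl group on C6 is s-trans, its oxygen on the side of its bond to C6 away from the double bond C6-N7.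

How high is this saddle point, then, and how many numbers can we honestly call its barrier? From where do we count, with which method, and in what surroundings?

Before any number we fix our terms: unless something else is named, an energy here is an electronic energy at ωB97M-V/def2-TZVP on geometries from B3LYP-D3(BJ)/def2-SVP in the gas phase, and a barrier is counted from the separated molecules. The calculation then gives a barrier of 23.0 kcal/mol in electronic energy above the separated molecules at ωB97M-V/def2-TZVP//B3LYP-D3(BJ)/def2-SVP in the gas phase.

Now the starting point. The two partners also form a complex, and that minimum is a starting point of its own. From there we meet a barrier of 32.1 kcal/mol in electronic energy above the complex of the two partners at ωB97M-V/def2-TZVP//B3LYP-D3(BJ)/def2-SVP in the gas phase. We put the same question to the method that produced the geometries. Counted from the complex of the two partners the barrier in electronic energy at B3LYP-D3(BJ)/def2-SVP in the gas phase is 12.5 kcal/mol higher than counted from the separated molecules. The depth of the complex is no sharp number here: in a double-zeta basis close partners borrow each other's basis functions, and that lowers both the complex and the transition state by a few kcal/mol against the separated molecules.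

Let us turn to the method. We hold the structures still and change only how their energies are evaluated. On the geometries optimised at B3LYP-D3(BJ)/def2-SVP, the saddle point's and those of the minima on both sides, the barrier in electronic energy above the separated molecules in the gas phase comes to 18.1 kcal/mol at B3LYP-D3(BJ)/def2-SVP, 17.2 kcal/mol at B3LYP-D3(BJ)/6-31G(d), 22.2 kcal/mol at M06-2X/6-311+G(d,p), 23.1 kcal/mol at ωB97X-D/6-311+G(d,p) and 23.0 kcal/mol at ωB97M-V/def2-TZVP. Now we take these one at a time against the method of the geometries. To begin with, in electronic energy in the gas phase, the change from B3LYP-D3(BJ)/def2-SVP to B3LYP-D3(BJ)/6-31G(d)//B3LYP-D3(BJ)/def2-SVP moves the barrier, counted from the separated molecules, by 0.9 kcal/mol, which counts as about the same. Next, in electronic energy in the gas phase, the change from B3LYP-D3(BJ)/def2-SVP to M06-2X/6-311+G(d,p)//B3LYP-D3(BJ)/def2-SVP raises the barrier, counted from the separated molecules, by 4.1 kcal/mol. And for the third comparison, in electronic energy in the gas phase, the change from B3LYP-D3(BJ)/def2-SVP to ωB97X-D/6-311+G(d,p)//B3LYP-D3(BJ)/def2-SVP raises the barrier, counted from the separated molecules, by 5.0 kcal/mol.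

One question remains from our list: the surroundings. The calculation treats two solvents, each with two continuum models. For the first solvent, going from the gas phase to a conductor-like polarizable continuum model of acetonitrile at B3LYP-D3(BJ)/def2-SVP, in electronic energy, raises the barrier, counted from the separated molecules, by 4.3 kcal/mol. With its second model, going from the gas phase to the SMD (solvation model based on density) continuum model of acetonitrile at B3LYP-D3(BJ)/def2-SVP, in electronic energy, raises the barrier, counted from the separated molecules, by 3.5 kcal/mol. Now the second solvent: going from the gas phase to a conductor-like polarizable continuum model of toluene at B3LYP-D3(BJ)/def2-SVP, in electronic energy, raises the barrier, counted from the separated molecules, by 2.3 kcal/mol. And with its second model, going from the gas phase to the SMD (solvation model based on density) continuum model of toluene at B3LYP-D3(BJ)/def2-SVP, in electronic energy, raises the barrier, counted from the separated molecules, by 2.1 kcal/mol.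

Where does the step lead us? The ring closure has a reaction energy in electronic energy between the minima at the two ends of the path at ωB97M-V/def2-TZVP//B3LYP-D3(BJ)/def2-SVP in the gas phase that comes to -10.4 kcal/mol. The calculation also has a reaction energy in electronic energy between the minima at the two ends of the path at B3LYP-D3(BJ)/def2-SVP in the gas phase that comes to -4.9 kcal/mol.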